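`CC[C:5]1=[C:2](OC)[C@H:1]2CC[C@@H:7]1[C:3]2=[O:4]>>CC[C:5]1=[CH:7]CC[CH:1]=[C:2]1OC.[C-:3]#[O+:4]`

`CO[C:5]1=[C:2](OC)[C@H:1]2CC[C@@H:7]1[C:3]2=[O:4]>>CO[C:5]1=[CH:7]CC[CH:1]=[C:2]1OC.[C-:3]#[O+:4]`

Read from left to right, both reactions drawn here are of one class: each is a cheletropic loss of carbon monoxide from a cyclic ketone to a diene. In the ethyl member and the methoxy member alike, the reactant is a bridged bicyclic ketone with seven ring carbons: a one-carbon carbonyl bridge, a bridge of two methylene groups and a two-carbon alkene bridge span the two bridgehead carbons. The bridgeheads are C1 and C7, and the carbonyl bridge is C3 with its oxygen O4. The alkene bridge runs from C2, bonded to C1, to C5, bonded to C7. C2 carries a methoxy group in both members. Two bonds break, C1-C3 and C7-C3, and no new bond forms between two atoms. C1-C2 rises to a double bond, C5-C7 rises to a double bond, C3-O4 rises to a triple bond, and C2-C5 drops to a single bond. The one group that differs sits on C5: it is ethyl in the ethyl member and methoxy in the methoxy member. C5 stands at one end of both C2-C5 and C5-C7, and it is directly bonded to C7, which loses its bond to C3. Both groups stay in place in the diene, the methoxy group on C2 and the varied group on C5. The products of each reaction are carbon monoxide, made up of C3 and O4, and this diene. The diene has a six-membered carbon ring.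

Gaps of 1.0 kcal/mol or less are left uncalled; a barrier means, for both members, the height above the reactant at its lowest located minimum; the barriers are given in electronic energy, all of them at B3LYP-D3(BJ)/def2-SVP; each structure is the one optimised in the gas phase, with the solvent model added by a single-point calculation. In the gas phase, the ethyl member has a barrier of 33.4 kcal/mol and the methoxy member one of 35.2 kcal/mol; the ethyl member's is the lower by 1.8 kcal/mol. The ethyl member's barrier stands at 34.6 kcal/mol and the methoxy member's at 35.2 kcal/mol in a conductor-like polarizable continuum model of toluene; with 0.6 kcal/mol between the two, the barriers are too close to call. Between the gas phase and the conductor-like model of toluene the two barriers move by +1.2 kcal/mol (the ethyl member) and 0.0 kcal/mol (the methoxy member); the gap, the methoxy member's barrier less the ethyl member's, goes from +1.8 kcal/mol to +0.6 kcal/mol: a move of 1.2 kcal/mol. For the 320 pairs counted in this class, which 264 reactions make up, the same change of medium moves a barrier by 1.1 kcal/mol in the median and a pair's gap by 0.1 kcal/mol, sizes without sign; eight of ten gaps move by 0.3 kcal/mol or less; among the 131 pairs with a called gap in the gas phase the order is the same in the conductor-like model of toluene for 122, the other way round for none and too close to call for 9; the count takes in this pair too. Should a further pair of this class come up, the gap in the conductor-like model of toluene is estimated as the gap in the gas phase, plus or minus 0.3 kcal/mol in eight cases of ten; a barrier by itself moves by 1.1 kcal/mol in the median, at least twice as far as a gap (0.1 kcal/mol); these numbers leave aside how near the continuum model comes to the truth. The gap of this pair moves by 1.2 kcal/mol, which lies beyond the 0.3 kcal/mol that covers eight cases of ten; the order of the two is called in the gas phase and too close to call in the conductor-like model of toluene.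

How often such an estimate holds was counted on some computed cases of the class; for further cases it may hold less often.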